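The ring of atoms in which the bonds change comes out of this step as drawn, `C[C:5]#[N+:3][N-:9]c1ccccc1.C[CH:6]=[CH2:7]>>C[C:5]1=[N:3][N:9](c2ccccc2)[CH2:7][C@H:6]1C`: at the saddle point the reacting atoms C5, N3, N9, C7 and C6 form a ring of five. As drawn, from left to right, this step is a 1,3-dipolar cycloaddition of a nitrile imine to an alkene.

What can you read off the drawing? On the left, C5 carries a methyl group and a triple bond to N3, which bears the positive charge, while N9 bears the negative charge and the phenyl ring. In the alkene, C6 carries the methyl group and C7 is the methylene end. Which bonds must change? Two bonds form, C5-C6 and N9-C7, and C6-C7 drops to a single bond. C5-N3, drawn as a triple bond on the left, is drawn as a double bond in the product.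

Now you need a height for this step. The saddle point and the minima on both sides were optimised at B3LYP-D3(BJ)/def2-SVP, and every other level is a single point on those geometries. How high is the barrier at each level? And how far apart do the levels put it? The level is B3LYP-D3(BJ)/def2-SVP in the gas phase and the energies are given in electronic energy, unless something else is named; a barrier is counted from the separated molecules.

Start with the level of the geometry, where the calculation finds a 3.4 kcal/mol barrier at B3LYP-D3(BJ)/def2-SVP in the gas phase, in electronic energy, above the separated molecules. Next comes a 5.5 kcal/mol barrier at M06-2X/6-31G(d)//B3LYP-D3(BJ)/def2-SVP in the gas phase, in electronic energy, above the separated molecules. The third level to ask about gives an 8.2 kcal/mol barrier at ωB97X-D/def2-TZVP//B3LYP-D3(BJ)/def2-SVP in the gas phase, in electronic energy, above the separated molecules.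

Now turn to the two ends of the step. You begin with a -63.8 kcal/mol reaction energy at B3LYP-D3(BJ)/def2-SVP in the gas phase, in electronic energy, between the separate, relaxed molecules of the two sides. Next stands a -70.9 kcal/mol reaction energy at M06-2X/6-31G(d)//B3LYP-D3(BJ)/def2-SVP in the gas phase, in electronic energy, between the separate, relaxed molecules of the two sides. The third entry is a -66.4 kcal/mol reaction energy at ωB97X-D/def2-TZVP//B3LYP-D3(BJ)/def2-SVP in the gas phase, in electronic energy, between the separate, relaxed molecules of the two sides.

How far does each single point stand from the barrier at the level of the geometry? Take the barriers in the same order as before. For the first single point, set against B3LYP-D3(BJ)/def2-SVP, M06-2X/6-31G(d)//B3LYP-D3(BJ)/def2-SVP raises the barrier, counted from the separated molecules, by 2.1 kcal/mol, both in electronic energy in the gas phase. For the second, set against B3LYP-D3(BJ)/def2-SVP, ωB97X-D/def2-TZVP//B3LYP-D3(BJ)/def2-SVP raises the barrier, counted from the separated molecules, by 4.8 kcal/mol, both in electronic energy in the gas phase.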